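Reading `CCOC(=O)/[C:6](=[CH:9]\COC[CH:8]=[CH2:5])[CH:3]=[CH2:1]>>CCOC(=O)[C:6]1=[CH:3][CH2:1][CH2:5][C@H:8]2COC[C@@H:9]21`, I see that C9-C8 and C1-C5 have to be made; what has to give way for them, and what stands on each side?

The step drawn here, read from left to right, is an intramolecular Diels-Alder reaction.

The two new bonds are the ones you named, C9-C8 and C1-C5. No bond breaks outright; double bonds give way instead. C9-C6 drops to a single bond, C3-C1 drops to a single bond, and C8-C5 drops to a single bond, while C6-C3 rises to a double bond. The reactant is an open chain with no ring. It holds a conjugated diene, running C1, C3, C6, C9, and a terminal alkene, C8 and C5; two methylene groups around an ether oxygen link C9 to C8. The product has two fused rings. C6, C3, C1, C5, C8 and C9 make a six-membered ring whose one double bond is C6-C3. C8, C9, the two methylene groups and the oxygen make a five-membered ring, and C9-C8 is the shared bond. C1 and C5 are methylene ends. C3 carries one hydrogen, and C6 carries the ethyl ester group. C9 and C8 each carry one hydrogen and one methylene group of the link.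

One set of geometries, optimised at B3LYP-D3(BJ)/def2-SVP, serves both levels; the comparison is of electronic energies in the gas phase; by reaction energy is meant the difference between the reactant and the product, each at its lowest located minimum. From B3LYP-D3(BJ)/def2-SVP to B3LYP-D3(BJ)/def2-TZVP this step's reaction energy goes from -39.8 kcal/mol to -34.1 kcal/mol; the shift is +5.7 kcal/mol. Among the 360 steps counted for this class, the same change of level shifts the reaction energy by +6.1 kcal/mol in the median, by +5.0 kcal/mol to +7.9 kcal/mol in eight of ten; among those counted, this step lies inside that span. For a further step of this class, add 6.1 kcal/mol to its reaction energy at B3LYP-D3(BJ)/def2-SVP to estimate the one at B3LYP-D3(BJ)/def2-TZVP, give or take 1.8 kcal/mol, as far as that span reaches from the median; that margin is on the change of level alone. Worked on this step, -39.8 kcal/mol plus 6.1 kcal/mol makes -33.7 kcal/mol; the value computed at B3LYP-D3(BJ)/def2-TZVP is -34.1 kcal/mol; the two values lie 0.4 kcal/mol apart, inside the margin.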